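Look at `C[C:1](C)=[N+:3](C(F)F)[BH3-:9]>>C[CH:1](C)[N:3](C(F)F)[BH2:9]`: H9-C1 has to form and B9-H9 has to break. The step drawn here, read from left to right, is a hydride shift from boron to carbon in the Lewis adduct of a borane and an imine. The step starts from the Lewis adduct of the borane and the imine, and the B-N bond stays; the saddle point and the path are computed here for that adduct alone, in the gas phase.

Now read the left side with me. C1 carries two methyl groups and a double bond to N3. N3 also bears the difluoromethyl group and B9, with a formal plus charge on N3 and a formal minus charge on B9. H9 is one of the three hydrogens bonded to B9. Notice that B9 and C1 are both bonded to N3, which means H9 moves between two neighbours of the same atom. On the right side, C1-N3 drops to a single bond, C1 holds the former H9, and both formal charges are gone.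

What does the saddle point look like, then? The optimised structure has H9-C1 at 1.98 Å and B9-H9 at 1.26 Å at the transition state. Where do those two distances begin and end? The reactant has B9-H9 measuring 1.21 Å at the reactant end of the path, and the product has H9-C1 measuring 1.10 Å at the product end of the path.

How far has each bond come? To count that, you need a scale: the bond orders are of Wiberg's kind, in the IAO basis and the charges are IAO charges, at B3LYP-D3(BJ)/def2-SVP. At the saddle point you find H9-C1 with a bond order of 0.10 at the transition state and B9-H9 with a bond order of 0.81. As a share of the whole change, H9-C1 has made 10% of its change in bond order, and B9-H9 has made 17% of its change in bond order. What about the two bonds to N3? Here you read C1-N3 with a bond order of 1.35 and B9-N3 with a bond order of 0.68. Where does that put the saddle point between reactant and product? The saddle point is early. And how does the path run? Along the path the bonds change in one stage.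

What is actually moving at the saddle point? The structure has a single imaginary frequency of 306i cm-1, and of the stretching of the two forming and breaking bonds in the imaginary mode, H9-C1 makes up 99%. Does the migrating hydrogen carry charge? For H9 you compare -0.03 e on H9 at the reactant end of the path with 0.00 e on H9 at the transition state. And the atom it leaves? For B9 you compare -0.37 e on B9 at the reactant end of the path with -0.28 e on B9 at the transition state.

Now for energies: here the level is ωB97M-V/def2-TZVP//B3LYP-D3(BJ)/def2-SVP in the gas phase, energies are told in electronic energy and a barrier is measured from the minimum at the reactant end of the path, save where something else is named. How high is the climb? The calculation puts it at a barrier of 21.7 kcal/mol at ωB97M-V/def2-TZVP//B3LYP-D3(BJ)/def2-SVP in the gas phase, in electronic energy, above the minimum at the reactant end of the path. And where does the step end? It ends with a -29.1 kcal/mol reaction energy at ωB97M-V/def2-TZVP//B3LYP-D3(BJ)/def2-SVP in the gas phase, in electronic energy, between the minima at the two ends of the path.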